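In `C[C:10]#[N+:9][CH-:2]/[C:7](C)=[C:1](/c1cccnc1)[CH3:6]>>C/[CH:10]=[N:9]/[CH:2]=[C:7](/C)[C:1](c1cccnc1)=[CH2:6]` one bond has to be made, H6-C10, and one has to be broken, H6-C6. The step drawn here, read from left to right, is a [1,6] shift of hydrogen from a methyl group, cis to the dipole on the far carbon of the vinyl group, to the nitrile carbon of a C-vinyl nitrile ylide, giving a 2-azatriene. The hydrogen H6 starts on the methyl carbon C6 and ends on the nitrile carbon C10. Comparing the two drawings, C6-C1 rises to a double bond, C1-C7 drops to a single bond, C7-C2 rises to a double bond and N9-C10 drops from a triple to a double bond. The drawn reactant carries a positive charge on N9 and a negative charge on C2; the drawn product carries neither.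

A reader handed one figure for this saddle point has to ask what stands behind it. Which kind of energy is meant? From which point is it counted? Does the figure change when either choice changes?

A convention comes first: unless the sentence names something else, read every energy as electronic energy at ωB97M-V/def2-TZVP on geometries from B3LYP-D3(BJ)/def2-SVP in the gas phase and every barrier as measured from the reactant at its lowest located minimum. The calculation gives a barrier of 13.9 kcal/mol in electronic energy above the reactant at its lowest located minimum at ωB97M-V/def2-TZVP//B3LYP-D3(BJ)/def2-SVP in the gas phase. Does that number stay put once the vibrations of the nuclei enter? Zero-point energy is the energy of vibration that a molecule keeps even in its lowest vibrational state. With that term included, the step has a barrier of 11.9 kcal/mol in electronic energy with zero-point energy above the reactant at its lowest located minimum at ωB97M-V/def2-TZVP//B3LYP-D3(BJ)/def2-SVP in the gas phase. And with the thermal terms? Enthalpy brings a barrier of 10.9 kcal/mol in enthalpy above the reactant at its lowest located minimum at ωB97M-V/def2-TZVP//B3LYP-D3(BJ)/def2-SVP in the gas phase.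

Free energy comes next, and the harmonic treatment yields a barrier of 13.7 kcal/mol in free energy (harmonic, 1 atm) above the reactant at its lowest located minimum at ωB97M-V/def2-TZVP//B3LYP-D3(BJ)/def2-SVP in the gas phase. The barrier, counted from the reactant at its lowest located minimum, moves by 0.2 kcal/mol when free energy (harmonic, 1 atm) takes the place of electronic energy at B3LYP-D3(BJ)/def2-SVP in the gas phase: the two values count as about the same. Do the low modes need separate care? Handling them on their own terms yields a barrier of 13.0 kcal/mol in free energy (low modes after Grimme, 1 atm) above the reactant at its lowest located minimum at ωB97M-V/def2-TZVP//B3LYP-D3(BJ)/def2-SVP in the gas phase. The barrier, counted from the reactant at its lowest located minimum, moves by 0.9 kcal/mol when free energy (low modes after Grimme, 1 atm) takes the place of electronic energy at B3LYP-D3(BJ)/def2-SVP in the gas phase: the two values count as about the same. What about the standard state? With the other standard state, the harmonic treatment yields a barrier of 13.7 kcal/mol in free energy (harmonic, 1 M) above the reactant at its lowest located minimum at ωB97M-V/def2-TZVP//B3LYP-D3(BJ)/def2-SVP in the gas phase, and the low-mode treatment yields a barrier of 13.0 kcal/mol in free energy (low modes after Grimme, 1 M) above the reactant at its lowest located minimum at ωB97M-V/def2-TZVP//B3LYP-D3(BJ)/def2-SVP in the gas phase.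

Every count so far has started from the reactant at its lowest located minimum. The path itself begins at a minimum of its own, a starting point that has to be named whenever a barrier is quoted. From there the electronic count comes to a barrier of 12.5 kcal/mol in electronic energy above the minimum at the reactant end of the path at ωB97M-V/def2-TZVP//B3LYP-D3(BJ)/def2-SVP in the gas phase.

Where does the step lead once H6 has reached C10? The step has a -20.7 kcal/mol reaction energy in electronic energy between the minima at the two ends of the path at B3LYP-D3(BJ)/def2-SVP in the gas phase. The path has a -26.9 kcal/mol reaction energy in electronic energy between the minima at the two ends of the path at ωB97M-V/def2-TZVP//B3LYP-D3(BJ)/def2-SVP in the gas phase.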